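Before any numbers, I look at what sits where. Drawn out, the step is `CC/[CH:7]=[N+:3](/C)[O-:4].COB(OC)[C:2]#[CH:9]>>CC[C@@H:7]1[N:3](C)[O:4][CH:9]=[C:2]1B(OC)OC`. On the left, C7 carries the ethyl group and a hydrogen, and a double bond joins it to N3. N3 carries the methyl group and a formal positive charge, and O4 beside it carries the formal negative charge. In the other reactant, a triple bond joins C2 and C9. C2 carries boron with its two methoxy groups, and C9 carries just a hydrogen. The ring in the product holds five atoms: C7, N3, O4, C9 and C2. Two bonds form, C7-C2 and O4-C9, and C7-N3 drops to a single bond while C2-C9 drops to a double bond.

The step drawn here, read from left to right, is a 1,3-dipolar cycloaddition of a nitrone to an alkyne.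

The forecaster reasoned that the empty orbital on boron would lower the unoccupied orbital of the alkyne. It thought the two alkoxy groups on boron would temper that effect. The ethyl and methyl groups were expected to put up only mild resistance. The forecaster expected the triple bond and the dipole to run downhill on becoming two new sigma bonds and a ring double bond. It reasoned that boron conjugated with that double bond would add some stabilisation.

How high is the climb? Unless something else is named, an energy here is an electronic energy at ωB97M-V/def2-TZVP on geometries from B3LYP-D3(BJ)/def2-SVP in the gas phase and a barrier is counted from the separated molecules. For this saddle point the calculation gives a 10.5 kcal/mol barrier above the separated molecules, in electronic energy at ωB97M-V/def2-TZVP//B3LYP-D3(BJ)/def2-SVP in the gas phase. The blind forecast of 16.0 kcal/mol for the barrier in electronic energy above the separated molecules at ωB97M-V/def2-TZVP//B3LYP-D3(BJ)/def2-SVP in the gas phase was 5.5 kcal/mol too high.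

Now the same structures, with other methods laid over them. Level after level on the same structures (the saddle point and the minima on both sides, from B3LYP-D3(BJ)/def2-SVP), the barrier in electronic energy above the separated molecules in the gas phase reads 6.1 kcal/mol at B3LYP-D3(BJ)/def2-SVP, 13.7 kcal/mol at B3LYP/6-31G(d), 4.3 kcal/mol at PBE0-D3(BJ)/def2-SVP and 10.5 kcal/mol at ωB97M-V/def2-TZVP. Two of those steps are worth spelling out. In electronic energy in the gas phase, the change from B3LYP-D3(BJ)/def2-SVP to B3LYP/6-31G(d)//B3LYP-D3(BJ)/def2-SVP raises the barrier, counted from the separated molecules, by 7.6 kcal/mol. In the same comparison, in electronic energy in the gas phase, the change from B3LYP-D3(BJ)/def2-SVP to PBE0-D3(BJ)/def2-SVP//B3LYP-D3(BJ)/def2-SVP lowers the barrier, counted from the separated molecules, by 1.8 kcal/mol.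

That leaves the ring product, where the step leads. The path ends with a reaction energy of -38.8 kcal/mol between the minima at the two ends of the path, in electronic energy at B3LYP-D3(BJ)/def2-SVP in the gas phase. Rescoring the same path brings a reaction energy of -41.0 kcal/mol between the minima at the two ends of the path, in electronic energy at ωB97M-V/def2-TZVP//B3LYP-D3(BJ)/def2-SVP in the gas phase. Then comes a reaction energy of -47.9 kcal/mol between the separate, relaxed molecules of the two sides, in electronic energy at ωB97M-V/def2-TZVP//B3LYP-D3(BJ)/def2-SVP in the gas phase. The blind forecast of -42.0 kcal/mol for the reaction energy in electronic energy between the separate, relaxed molecules of the two sides at ωB97M-V/def2-TZVP//B3LYP-D3(BJ)/def2-SVP in the gas phase was 5.9 kcal/mol too high.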